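`O=[C:1]1[CH2:5][C@H:6]2N[C@@H:2]12`

A: The bonds to be broken are C1-C5 and C6-C2. Nothing new forms between atoms that were unbonded. C1-C2 rises to a double bond, and C5-C6 rises to a double bond.

B: Show me the structures.

A: The reactant is `O=[C:1]1[CH2:5][C@H:6]2N[C@@H:2]12`. A ring of four carbons, C1, C5, C6 and C2, carries the carbonyl oxygen on C1. The nitrogen bridges C6 and C2, so a ring of three atoms shares the C6-C2 edge with the carbon ring. The product is `O=[C:1]=[CH:2]N[CH:6]=[CH2:5]`, an open chain.

B: So both rings open in the same step, and the nitrogen keeps its two carbon neighbours.

A: Yes. On one side of the nitrogen stands C2, joined to the carbonyl carbon C1. On the other side stands the vinyl group, C6 and C5.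

B: And the shape of the saddle point?

A: There the reacting atoms form a ring of four atoms.

B: Then the open questions. How high is the barrier for splitting that ring? How does the number depend on the level named with it? Which convention do you use?

A: The convention is this: unless something else is named, an energy here is an electronic energy at B3LYP-D3(BJ)/def2-SVP in the gas phase, and a barrier is counted from the minimum at the reactant end of the path. The saddle point and the minima on both sides were optimised there, and every other level is a single point on those geometries.

B: Begin with the geometry's own level.

A: For the climb the calculation finds a barrier in electronic energy above the minimum at the reactant end of the path at B3LYP-D3(BJ)/def2-SVP in the gas phase that comes to 23.3 kcal/mol. The two ends of the path are separated by a -8.2 kcal/mol reaction energy in electronic energy between the minima at the two ends of the path at B3LYP-D3(BJ)/def2-SVP in the gas phase.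

B: What does the dispersion term contribute?

A: Leaving it out gives a barrier in electronic energy above the minimum at the reactant end of the path at B3LYP/def2-SVP//B3LYP-D3(BJ)/def2-SVP in the gas phase that comes to 23.6 kcal/mol. At B3LYP-D3(BJ)/def2-SVP, in electronic energy, the D3(BJ) dispersion term moves the barrier, counted from the minimum at the reactant end of the path, by 0.3 kcal/mol, which counts as about the same.

B: Now the two levels with the other basis set.

A: The single points yield a barrier in electronic energy above the minimum at the reactant end of the path at M06-2X/def2-TZVP//B3LYP-D3(BJ)/def2-SVP in the gas phase that comes to 29.9 kcal/mol. In electronic energy in the gas phase, the change from B3LYP-D3(BJ)/def2-SVP to M06-2X/def2-TZVP//B3LYP-D3(BJ)/def2-SVP raises the barrier, counted from the minimum at the reactant end of the path, by 6.5 kcal/mol. Between the minima this level has a -2.2 kcal/mol reaction energy in electronic energy between the minima at the two ends of the path at M06-2X/def2-TZVP//B3LYP-D3(BJ)/def2-SVP in the gas phase.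

B: And the remaining one?

A: Its reaction energy is a -2.1 kcal/mol reaction energy in electronic energy between the minima at the two ends of the path at ωB97M-V/def2-TZVP//B3LYP-D3(BJ)/def2-SVP in the gas phase. The same geometries carry a barrier in electronic energy above the minimum at the reactant end of the path at ωB97M-V/def2-TZVP//B3LYP-D3(BJ)/def2-SVP in the gas phase that comes to 29.2 kcal/mol. In electronic energy in the gas phase, the change from B3LYP-D3(BJ)/def2-SVP to ωB97M-V/def2-TZVP//B3LYP-D3(BJ)/def2-SVP raises the barrier, counted from the minimum at the reactant end of the path, by 5.8 kcal/mol.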